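The forecaster's first thought went to the ends that must meet in `COC(=O)[N-:5][N+:1](C)=[CH2:8].C[C:2](C=O)=[CH2:9]>>COC(=O)[N:5]1[N:1](C)[CH2:8][CH2:9][C@@:2]1(C)C=O`. As drawn, from left to right, this step is a 1,3-dipolar cycloaddition of an azomethine imine to an alkene. Partner A is `[CH2:8]=[N+:1](C)[N-:5]C(=O)OC`, which bears N1, N5 and C8, and partner B is `[CH2:9]=[C:2](C)C=O`, which bears C2 and C9. Partner A has a methylene end, C8, on N1, and a negatively charged N5 that carries the ester group. Partner B has a methylene end, C9, and an inner carbon, C2, that bears a methyl group and the formyl group. Two bonds form, C8-C9 and N5-C2, while C8-N1 drops to a single bond and C9-C2 drops to a single bond. C2 ends up bearing N5, C9, the methyl group and the formyl group.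

To the forecaster, the carbon end C8 would engage the methylene end C9 most readily. The forecaster reasoned that N5-C2 should lag clearly. The ester group was thought to spread out the charge on N5 and leave that nitrogen less nucleophilic. The forecaster argued that the methyl group and the aldehyde would make C2 harder to reach. It guessed a value for each of the two distances at the saddle point, with C8-C9 the shorter. The forecaster pictured both new bonds as still long there and concluded that the saddle point would be early. The forecaster reasoned that making a quaternary carbon at C2 would add to the climb from the complex of the two partners. It then guessed a figure for that climb.

The calculation locates a saddle point with a single imaginary frequency of 286i cm-1. Its geometry has a C8-C9 distance of 2.14 Å at the transition state. The forecast of 2.15 Å for C8-C9 proved 0.01 Å too long, which counts as a hit. The other new bond shows an N5-C2 distance of 2.44 Å. The forecast of 2.45 Å for N5-C2 proved 0.01 Å too long, which counts as a hit. For comparison, the finished ring has a C8-C9 distance of 1.54 Å at the product end of the path and an N5-C2 distance of 1.49 Å.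

Next comes the bonding itself. By bond order is meant the Wiberg bond order in the IAO basis, by charge the IAO charge, at B3LYP-D3(BJ)/def2-SVP. The saddle point carries a C8-C9 bond order of 0.40 at the transition state and an N5-C2 bond order of 0.17. The old bonds of the two partners show a C8-N1 bond order of 1.38 and a C9-C2 bond order of 1.50. C8-C9 stands at 39% of its change in bond order, and N5-C2 stands at 17% of its change in bond order. On average the two forming bonds stand at 28% of their change in bond order. The blind forecast that the transition state would be early holds: the saddle point is early. Back in the imaginary mode, C8-C9 makes up 88% of the stretching of the two forming bonds in the imaginary mode. Along the path the bonds change in one stage.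

What remains is the cost of getting there. The setting, unless another is named: free energy (harmonic, 1 M), ωB97M-V/def2-TZVP//B3LYP-D3(BJ)/def2-SVP, the gas phase, with a barrier measured from the complex of the two partners. Reshaping each partner for the saddle point has its price: the electronic distortion energy of partner A at B3LYP-D3(BJ)/def2-SVP in the gas phase, 8.4 kcal/mol, and that of partner B, 8.6 kcal/mol, are about the same. Set against this is an electronic interaction energy of -22.5 kcal/mol between the two distorted partners at the transition state at B3LYP-D3(BJ)/def2-SVP in the gas phase. Over the whole step the calculation has a reaction energy that comes to -33.4 kcal/mol between the minima at the two ends of the path, in free energy (harmonic, 1 M) at ωB97M-V/def2-TZVP//B3LYP-D3(BJ)/def2-SVP in the gas phase. The climb itself is a barrier that comes to 11.4 kcal/mol above the complex of the two partners, in free energy (harmonic, 1 M) at ωB97M-V/def2-TZVP//B3LYP-D3(BJ)/def2-SVP in the gas phase. The blind forecast of 23.0 kcal/mol for the barrier in free energy (harmonic, 1 M) above the complex of the two partners at ωB97M-V/def2-TZVP//B3LYP-D3(BJ)/def2-SVP in the gas phase proved 11.6 kcal/mol too high.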